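`C1C[C:3](=[O+:6][O-:2])C1.CC(C)(C)[OH:1]`

Let us start with the bonds on the board: C3-O1 forms, O2-H1 forms, and O1-H1 breaks, in the step `C1C[C:3](=[O+:6][O-:2])C1.CC(C)(C)[OH:1]>>CC(C)(C)[O:1][C:3]1([O:6][OH:2])CCC1`.

On the left stands `[O-:2][O+:6]=[C:3]1CCC1`. Its C3 belongs to a ring of four carbons and carries a double bond to O6; O6 bears the formal positive charge and is joined to O2, which bears the formal negative charge. Its partner is `CC(C)(C)[OH:1]`, where O1 carries H1 and a tert-butyl group. On the right stands `CC(C)(C)[O:1][C:3]1([O:6][OH:2])CCC1`. There C3 holds two oxygens, O1 and O6, while O6 stays joined to O2 and O2 now carries the former H1. C3-O6 drops to a single bond, and the ring of four carbons is drawn unchanged. H1 therefore passes from O1 to O2, and O1 ends up on C3.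

As drawn, from left to right, this step is an addition of the O-H bond of a single water or alcohol molecule across a carbonyl oxide, computed in the gas phase.

So we have one hydrogen to follow between two oxygens, and one new carbon-oxygen bond at C3. The path runs in one stage.

To follow it we need a convention for the energies: what follows is electronic energy at B3LYP-D3(BJ)/def2-SVP in the gas phase, with each barrier counted from the complex of the two partners, wherever nothing else is named. For the bonds, bond orders are Wiberg bond orders in the IAO basis.

Let us look at O1, H1 and O2, and at the gap between C3 and O1. The point at 25% of the stretch of the path in which the bonds change has an electronic energy at B3LYP-D3(BJ)/def2-SVP in the gas phase of 6.5 kcal/mol above the complex of the two partners, with 2.10 Å for C3-O1 (bond order 0.23), 1.55 Å for O2-H1 (0.21), 1.03 Å for O1-H1 (0.67).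

How high is the climb to the saddle point? The answer in the calculation is a barrier of 7.3 kcal/mol at B3LYP-D3(BJ)/def2-SVP in the gas phase, in electronic energy, above the complex of the two partners. Beside it we set a barrier of 7.9 kcal/mol at ωB97M-V/def2-TZVP//B3LYP-D3(BJ)/def2-SVP in the gas phase, in electronic energy, above the complex of the two partners.

Where on the path does the transition state lie? 37% of the stretch of the path in which the bonds change lies before the transition state.

How far have the three bonds come at that saddle point? At the transition state the three forming and breaking bonds stand, on average, at 28% of their change in bond order; under 40% counts as early and over 60% as late, so it is early; the per cent of the stretch measures something else, the place on the way.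

Do O2-H1 and O1-H1 change together, or one after the other? Along the path O2-H1 and O1-H1 change together.

And where do these two stand at the saddle point? At the transition state, O2-H1 and O1-H1 are about equally far along.

By which point on the path has each of the three bonds made half of its change? C3-O1 has made half of its change by 46% of the stretch of the path in which the bonds change; O2-H1 has made half of its change by 44% of that stretch; O1-H1 has made half of its change by 45% of that stretch.

Now we go back to H1, with O1 and O2 on either side of it, and to the gap between C3 and O1. The point at 50% of the stretch of the path in which the bonds change has an electronic energy at B3LYP-D3(BJ)/def2-SVP in the gas phase of 1.8 kcal/mol above the complex of the two partners, with 1.89 Å for C3-O1 (bond order 0.56), 1.06 Å for O2-H1 (0.62), 1.42 Å for O1-H1 (0.26). At 50% of that stretch the path is not yet at its end: the energy there lies 30.6 kcal/mol above the minimum at the product end of the path. For the step, the calculation puts a -28.8 kcal/mol reaction energy at B3LYP-D3(BJ)/def2-SVP in the gas phase, in electronic energy, between the minima at the two ends of the path.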